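Question: for the endo addition of `[CH2-:9]/[N+:2](C)=[CH:1]\C#N` to `C/[CH:3]=[CH:8]/[N+](=O)[O-]`, how high is the barrier, how long are the two new bonds at the saddle point, and where on the path does that saddle point lie?

The forecaster could see the drawn structures, the list of changing bonds, the level and the medium; no energy, length or charge was in view. To fix names, partner A is `[CH2-:9]/[N+:2](C)=[CH:1]\C#N`, which bears C1, N2 and C9, and partner B is `C/[CH:3]=[CH:8]/[N+](=O)[O-]`, which bears C3 and C8. As drawn, C9 is a methylene end with a formal negative charge, N2 is formally positive and bears a methyl group, and C1 bears the cyano group. On the other molecule C8 bears the nitro group and C3 a methyl group. C1-C8 forms and C9-C3 forms, and the product `C[C@@H]1CN(C)[C@H](C#N)[C@H]1[N+](=O)[O-]` holds a five-membered ring.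

The forecaster reasoned that C9 would be the more nucleophilic terminus, since it was thought to hold the greater part of the negative charge. It reasoned that the cyano group would pull charge toward itself and make C1 the weaker nucleophile. The forecaster judged that the nitro group would drain electron density from C3, so that C3 should be the electrophilic carbon. C8 was expected to hold the negative charge that would develop during the approach. From this pairing the forecaster concluded that the contact of C9 with C3 should be the primary one, and that the bond from C1 to C8 should be the longer of the two at the saddle point. The methyl group on C3 was expected to lengthen the bond to C9 slightly, and the forecaster thought that it would not reverse the electronic preference. The forecaster argued that a pairing of matched polarity should have a low barrier from the complex. It also expected a saddle point with both new bonds still long.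

Now the geometry. The optimised saddle point has C9-C3 at 2.23 Å at the transition state. On that length, the forecast of 2.15 Å for C9-C3 was 0.08 Å too short, which counts as a hit. The other contact is found with C1-C8 at 2.62 Å. The forecast of 2.50 Å for C1-C8 was 0.12 Å too short, which counts as a hit.

How far have the bonds come? Here by bond order is meant the Wiberg bond order in the IAO basis, by charge the IAO charge, at B3LYP-D3(BJ)/def2-SVP. In the calculation C9-C3 stands at 35% of its change in bond order at the transition state, while C1-C8 stands at 16% of its change in bond order. For the pair, the two forming bonds have made 26% of their change in bond order on average. As to the position on the path, the blind forecast that the transition state would be early holds: this is an early transition state.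

That leaves the energy. By convention, energies are given in electronic energy at ωB97M-V/def2-TZVP//B3LYP-D3(BJ)/def2-SVP in the gas phase, unless something else is named, and a barrier is counted from the complex of the two partners. The climb comes out as a barrier of 6.5 kcal/mol in electronic energy above the complex of the two partners at ωB97M-V/def2-TZVP//B3LYP-D3(BJ)/def2-SVP in the gas phase. For this height, the blind forecast of 9.0 kcal/mol for the barrier in electronic energy above the complex of the two partners at ωB97M-V/def2-TZVP//B3LYP-D3(BJ)/def2-SVP in the gas phase was 2.5 kcal/mol too high.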